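Let us put the step on the board: `O=[S@:1](c1ccc(Cl)cc1)[O:3][CH2:7][CH:9]=[CH2:5]>>O=[S@@:1](c1ccc(Cl)cc1)([CH2:5][CH:9]=[CH2:7])=[O:3]`. C5-S1 has to form and C7-O3 has to break. S1 carries the chlorinated aryl ring on both sides of the arrow, and on the left O3 links S1 to the allyl chain. The step drawn here, read from left to right, is a [2,3] rearrangement of an allyl sulfinate to an allyl sulfone. Let us walk along that chain: C7 holds O3 on the left, C9 is the middle carbon, and C5 is the methylene end that carries sulfur on the right. C5-C9 drops to a single bond, C9-C7 rises to a double bond, and O3-S1 rises to a double bond. At the transition state the reacting atoms form a ring of five atoms.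

Now our questions. How high does this saddle point stand? What becomes of that number as we go from one kind of energy to the next? And from which minimum do we count?

We need one convention for the whole board: read every energy as electronic energy at ωB97M-V/def2-TZVP on geometries from B3LYP-D3(BJ)/def2-SVP in the gas phase unless the sentence names something else, and every barrier as measured from the reactant at its lowest located minimum. We begin with the bare electronic energy, where the calculation gives a barrier of 36.5 kcal/mol in electronic energy above the reactant at its lowest located minimum at ωB97M-V/def2-TZVP//B3LYP-D3(BJ)/def2-SVP in the gas phase.

The next term on the board is zero-point energy. Zero-point energy is the vibrational energy that a molecule retains even in its lowest vibrational state. With that term included, we write a barrier of 35.5 kcal/mol in electronic energy with zero-point energy above the reactant at its lowest located minimum at ωB97M-V/def2-TZVP//B3LYP-D3(BJ)/def2-SVP in the gas phase.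

For the enthalpy we have a barrier of 35.0 kcal/mol in enthalpy above the reactant at its lowest located minimum at ωB97M-V/def2-TZVP//B3LYP-D3(BJ)/def2-SVP in the gas phase. At B3LYP-D3(BJ)/def2-SVP in the gas phase, enthalpy in place of electronic energy lowers the barrier, counted from the reactant at its lowest located minimum, by 1.5 kcal/mol.

Turning to free energy in the harmonic treatment, we write a barrier of 36.6 kcal/mol in free energy (harmonic, 1 atm) above the reactant at its lowest located minimum at ωB97M-V/def2-TZVP//B3LYP-D3(BJ)/def2-SVP in the gas phase. At B3LYP-D3(BJ)/def2-SVP in the gas phase, free energy (harmonic, 1 atm) in place of electronic energy moves the barrier, counted from the reactant at its lowest located minimum, by 0.1 kcal/mol, which counts as about the same.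

Now the low modes get their own treatment, and the calculation has a barrier of 36.1 kcal/mol in free energy (low modes after Grimme, 1 atm) above the reactant at its lowest located minimum at ωB97M-V/def2-TZVP//B3LYP-D3(BJ)/def2-SVP in the gas phase.

What about the standard state? The harmonic treatment now comes to a barrier of 36.6 kcal/mol in free energy (harmonic, 1 M) above the reactant at its lowest located minimum at ωB97M-V/def2-TZVP//B3LYP-D3(BJ)/def2-SVP in the gas phase. With the low modes treated as before, we write a barrier of 36.1 kcal/mol in free energy (low modes after Grimme, 1 M) above the reactant at its lowest located minimum at ωB97M-V/def2-TZVP//B3LYP-D3(BJ)/def2-SVP in the gas phase.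

Up to here every barrier has started from the reactant at its lowest located minimum. The minimum at the reactant end of the path is a starting point of its own. Counted from there, the saddle point stands at a barrier of 34.9 kcal/mol in electronic energy above the minimum at the reactant end of the path at ωB97M-V/def2-TZVP//B3LYP-D3(BJ)/def2-SVP in the gas phase.

Where does the step lead? The step has a -12.3 kcal/mol reaction energy in electronic energy between the minima at the two ends of the path at ωB97M-V/def2-TZVP//B3LYP-D3(BJ)/def2-SVP in the gas phase. The path carries a 1.5 kcal/mol reaction energy in electronic energy between the minima at the two ends of the path at B3LYP-D3(BJ)/def2-SVP in the gas phase.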